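`C1CCC([C:5]([O:3][CH2:8][C:4]#[CH:2])=[CH2:7])C1`

The carbon C5 carries three groups: a cyclopentyl ring, the ether oxygen O3 and, through a double bond, the methylene carbon C7. On its other side O3 is bonded to the methylene carbon C8, and C8 bears the alkyne carbon C4, which is joined by a triple bond to the terminal carbon C2, the carbon with one hydrogen. The cyclopentyl ring has five carbons, and none of its bonds is drawn as changing. The reaction as drawn is `C1CCC([C:5]([O:3][CH2:8][C:4]#[CH:2])=[CH2:7])C1>>C1CCC([C:5](=[O:3])[CH2:7][CH:2]=[C:4]=[CH2:8])C1`. As drawn, from left to right, this step is a propargyl Claisen-type [3,3]-sigmatropic rearrangement to an allene.

The two ends of this chain, C7 and C2, are the atoms that become bonded: C7-C2 forms, and O3-C8 breaks. In the same step C5-O3 rises to a double bond and C7-C5 drops to a single bond, which leaves C5 as a ketone carbon that still bears the cyclopentyl ring. C8-C4 rises to a double bond and C4-C2 drops to a double bond, so C2, C4 and C8 make up the allene, with C8 as its terminal methylene and C7 as a methylene between C5 and C2. The reacting atoms C7, C5, O3, C8, C4 and C2 form a ring of six atoms at the transition state.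

Energies are given in electronic energy at B3LYP-D3(BJ)/def2-SVP in the gas phase, unless something else is named, and a barrier is counted from the minimum at the reactant end of the path. Bond orders are Wiberg bond orders in the IAO basis and charges are IAO charges. The path runs in one stage. Along this path the two bonds to watch are C7-C2 and O3-C8: at 3% of the stretch of the path in which the bonds change the electronic energy at B3LYP-D3(BJ)/def2-SVP in the gas phase is 16.7 kcal/mol above the minimum at the reactant end of the path, with C7-C2 at 2.63 Å (bond order 0.05), O3-C8 at 1.46 Å (0.89).

Where does the transition state lie? The transition state comes at 41% of the stretch of the path in which the bonds change. How far have the forming and breaking bonds changed there? The two forming and breaking bonds have made 37% of their change in bond order at the transition state, on average: by that measure (under 40% early, over 60% late) it is early; where it lies on the way, in per cent of the stretch, is another measure. And how high is that point? The transition state has a barrier of 26.8 kcal/mol in electronic energy above the minimum at the reactant end of the path at B3LYP-D3(BJ)/def2-SVP in the gas phase. Beside it stands a barrier of 30.9 kcal/mol in electronic energy above the minimum at the reactant end of the path at ωB97M-V/def2-TZVP//B3LYP-D3(BJ)/def2-SVP in the gas phase.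

The same two bonds, C7-C2 and O3-C8, are the next to look at: at 51% of the stretch of the path in which the bonds change the electronic energy at B3LYP-D3(BJ)/def2-SVP in the gas phase is 24.8 kcal/mol above the minimum at the reactant end of the path, with C7-C2 at 1.96 Å (bond order 0.57), O3-C8 at 1.77 Å (0.48). At 51% of that stretch the path is not yet at its end: the energy there lies 50.1 kcal/mol above the minimum at the product end of the path. The step has a -25.3 kcal/mol reaction energy in electronic energy between the minima at the two ends of the path at B3LYP-D3(BJ)/def2-SVP in the gas phase.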